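`C[C:7]1=[CH:6]C[O:9][C:8]1=O`

The forecaster thought at once of a shift of the ring oxygen O9 from one end of a three-carbon unit to the other. The structures show what is meant. In `C[C:7]1=[CH:6]C[O:9][C:8]1=O` O9 is the ring oxygen of a five-membered lactone and is bonded to the carbonyl carbon C8, while C7, which bears the methyl group, is drawn with a double bond to C6. In `C[C:7](=[C:8]=O)[C@@H:6]1C[O:9]1` the C8-O9 bond is broken and the C6-O9 bond is formed, so O9 now sits in a three-membered ring and C8 is the central carbon of a ketene unit attached to C7. At the transition state the reacting atoms C6, C7, C8 and O9 make a ring of four atoms.

What would such a step cost? The forecaster reasoned that the carbon-oxygen bond to be given up is a strong one, with the lone pair of O9 shared into the carbonyl group. It argued that the new bond would close a costly small ring and that a ketene should lie high in energy beside an ester. The forecaster judged that a shift of this kind would be disfavoured by its orbitals. From all this it expected a barrier above those of ordinary pericyclic steps.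

What would the saddle point look like? The forecaster reasoned that a climb to a high-lying product should give a late transition state. The forming bond was expected to be stretched only somewhat beyond its final length. The breaking bond was expected to be largely gone, yet the forecaster pictured O9 as keeping contact with both ends of the carbon unit.

Now the geometry of the optimised structures. The new bond ends with a C6-O9 distance of 1.42 Å at the product end of the path, and the saddle point has a C6-O9 distance of 1.89 Å at the transition state. The forecast of 1.85 Å for C6-O9 is 0.04 Å shorter than the calculated value and counts as a hit.

The other bond of O9 starts from a C8-O9 distance of 1.37 Å at the reactant end of the path, and the computed saddle point shows a C8-O9 distance of 2.06 Å at the transition state. For this second distance, the forecast of 2.05 Å for C8-O9 is 0.01 Å shorter than the calculated value and counts as a hit.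

How high is the climb? As a convention, energies are given in electronic energy at ωB97M-V/def2-TZVP//B3LYP-D3(BJ)/def2-SVP in the gas phase, unless something else is named, and a barrier is counted from the minimum at the reactant end of the path. The calculation finds a barrier in electronic energy above the minimum at the reactant end of the path at ωB97M-V/def2-TZVP//B3LYP-D3(BJ)/def2-SVP in the gas phase that comes to 82.5 kcal/mol. The blind forecast of 65.0 kcal/mol for the barrier in electronic energy above the minimum at the reactant end of the path at ωB97M-V/def2-TZVP//B3LYP-D3(BJ)/def2-SVP in the gas phase lies 17.5 kcal/mol under the calculated value. The product end is reached with a 50.5 kcal/mol reaction energy in electronic energy between the minima at the two ends of the path at ωB97M-V/def2-TZVP//B3LYP-D3(BJ)/def2-SVP in the gas phase.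

How far have the bonds come at the top? Throughout what comes next, the charges are IAO charges and the bond orders are of Wiberg's kind, in the IAO basis, at B3LYP-D3(BJ)/def2-SVP. In these terms C6-O9 has covered 48% of the way to its product bond order at the transition state, and C8-O9 has covered 69% of the way to its product bond order. On average the two forming and breaking bonds stand at 59% of their change in bond order. Turning to the place of the saddle point on the path: the blind forecast that the transition state would be late does not hold: this is a central transition state.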